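When `[CH:8]#[N+:2][S-:1]` meets `Cc1cccc(/[CH:6]=[N:7]/C)c1`, which atom of the chain C8, N2, S1 ends up joined to which atom of the C6-N7 double bond?

The chain has three heavy atoms. C8 carries one hydrogen and a triple bond to N2, which bears a formal positive charge; S1, at the far side of N2, bears a formal negative one. In the imine, C6 carries one hydrogen and an aryl ring with a methyl group in the meta position, and N7 carries a methyl group of its own. Each outer atom of the chain needs a new neighbour, and each atom of the double bond has to take one. Two pairings are open, and each of them closes a ring.

One pairing joins carbon to carbon: `[CH:8]#[N+:2][S-:1].Cc1cccc(/[CH:6]=[N:7]/C)c1>>Cc1cccc([C@@H:6]2[CH:8]=[N:2][S:1][N:7]2C)c1`. The carbon to dipole carbon path: this way round is one of two ways in which these two partners could add; calculation alone does not settle which way such partners take in an experiment. On this path C8-C6 forms and S1-N7 forms, while C6-N7 drops to a single bond. The product `Cc1cccc([C@@H:6]2[CH:8]=[N:2][S:1][N:7]2C)c1` holds a five-membered ring. Its atoms run C6, C8, N2, S1, N7 and back to C6, and the double bond of the ring lies between C8 and N2.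

The other pairing joins carbon to sulfur: `[CH:8]#[N+:2][S-:1].Cc1cccc(/[CH:6]=[N:7]/C)c1>>Cc1cccc([C@@H:6]2[S:1][N:2]=[CH:8][N:7]2C)c1`. Here C8-N7 forms and S1-C6 forms, and again C6-N7 drops to a single bond and C8-N2 drops to a double bond. The product `Cc1cccc([C@@H:6]2[S:1][N:2]=[CH:8][N:7]2C)c1` also holds a five-membered ring, now running C6, S1, N2, C8, N7 and back to C6. The two paths start from the same separated molecules and differ in which atom meets which.

Three things stay open. How far have the new bonds come at each transition state? How high is each barrier? And in what do the two transition states differ?

Begin with the bonds. The charges are IAO charges and the bond orders are of Wiberg's kind, in the IAO basis, at B3LYP-D3(BJ)/def2-SVP. C8-C6 has covered 40% of the way to its product bond order at the transition state of the carbon to dipole carbon path, and S1-N7 has covered 33% of the way to its product bond order. The pairing of carbon with sulfur gets the same question. C8-N7 has covered 25% of the way to its product bond order at the transition state of the carbon to dipole sulfur path, and S1-C6 has covered 14% of the way to its product bond order. Where on the way do these saddle points stand? The transition state is early in both paths.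

How high are the two barriers? The setting, unless another is named: electronic energy, ωB97M-V/def2-TZVP//B3LYP-D3(BJ)/def2-SVP, the gas phase; a barrier is measured from the separated molecules. In the calculation, going from the carbon to dipole sulfur path to the carbon to dipole carbon path raises the barrier in electronic energy above the separated molecules at ωB97M-V/def2-TZVP//B3LYP-D3(BJ)/def2-SVP in the gas phase by 12.2 kcal/mol, from 3.4 kcal/mol to 15.6 kcal/mol. The carbon to dipole sulfur path is favoured over the carbon to dipole carbon path, of the paths computed.

What do the two rings come to, measured against the separated molecules? The reaction energy in electronic energy between the separate, relaxed molecules of the two sides at ωB97M-V/def2-TZVP//B3LYP-D3(BJ)/def2-SVP in the gas phase on the carbon to dipole sulfur path, -48.2 kcal/mol, is lower than that on the carbon to dipole carbon path, -34.8 kcal/mol. And what does the level used for the geometries make of the same two saddle points? The barrier in electronic energy above the separated molecules at B3LYP-D3(BJ)/def2-SVP in the gas phase on the carbon to dipole carbon path, 11.1 kcal/mol, is higher than that on the carbon to dipole sulfur path, -0.9 kcal/mol.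

What differs in the charges at the saddle points? S1 bonds to N7 on one path and to C6 on the other. The charge on S1 at the transition state of the carbon to dipole sulfur path, -0.10 e, is more negative than that at the transition state of the carbon to dipole carbon path, 0.15 e. Next come the two atoms of the old double bond. At C6 and N7 the calculation has a charge of -0.01 e on C6 at the transition state of the carbon to dipole carbon path and a charge of -0.28 e on N7. On the other path the same two atoms carry a charge of 0.03 e on C6 at the transition state of the carbon to dipole sulfur path and a charge of -0.24 e on N7. Then comes C8, which bonds to C6 on one path and to N7 on the other. The charge on C8 at the transition state of the carbon to dipole sulfur path, -0.01 e, is more positive than that at the transition state of the carbon to dipole carbon path, -0.06 e. Does the barrier go along with the charge on C8 at the transition state?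

In this pair the lower barrier in electronic energy above the separated molecules at ωB97M-V/def2-TZVP//B3LYP-D3(BJ)/def2-SVP in the gas phase goes with the less negative charge on C8 at the transition state.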